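How far does the barrier of this ring closure differ from one level of theory to another?

Let us begin with the structures: `CO/[CH:5]=[CH:8]/[CH:3]=[CH:2]/COC/[CH:1]=[CH:7]/C(F)(F)F>>CO[C@H:5]1[CH:8]=[CH:3][C@H:2]2COC[C@@H:1]2[C@H:7]1C(F)(F)F`. The methoxy group sits on C5 and the trifluoromethyl group sits on C7. C2 and C1 each carry a methylene group, and those two methylene groups are joined through one oxygen atom. Two bonds form, C5-C7 and C2-C1. C8-C3 rises to a double bond, while C5-C8, C3-C2 and C7-C1 each drop to a single bond. The product holds a six-membered carbon ring fused to a five-membered ring that contains the oxygen. The step drawn here, read from left to right, is an intramolecular Diels-Alder reaction.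

The saddle point and the minima on both sides were optimised at B3LYP-D3(BJ)/def2-SVP, and every other level here is a single point on those geometries. At the saddle point the ring fusion is trans. How high is the barrier on these geometries, and how much energy separates the two sides?

Unless something else is named, an energy here is an electronic energy at B3LYP-D3(BJ)/def2-SVP in the gas phase, and a barrier is counted from the reactant at its lowest located minimum. The calculation gives a 21.3 kcal/mol barrier in electronic energy above the reactant at its lowest located minimum at B3LYP-D3(BJ)/def2-SVP in the gas phase. For the two sides, the step has a reaction energy of -26.4 kcal/mol in electronic energy between the separate, relaxed molecules of the two sides at B3LYP-D3(BJ)/def2-SVP in the gas phase.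

What happens to these figures when only the basis set is changed? One single point brings a 25.8 kcal/mol barrier in electronic energy above the reactant at its lowest located minimum at B3LYP-D3(BJ)/def2-TZVP//B3LYP-D3(BJ)/def2-SVP in the gas phase. Its figure for the two sides is a reaction energy of -18.9 kcal/mol in electronic energy between the separate, relaxed molecules of the two sides at B3LYP-D3(BJ)/def2-TZVP//B3LYP-D3(BJ)/def2-SVP in the gas phase. Set against B3LYP-D3(BJ)/def2-SVP, B3LYP-D3(BJ)/def2-TZVP//B3LYP-D3(BJ)/def2-SVP raises the barrier, counted from the reactant at its lowest located minimum, by 4.5 kcal/mol, both in electronic energy in the gas phase.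

A second basis set comes next, with a 20.6 kcal/mol barrier in electronic energy above the reactant at its lowest located minimum at B3LYP-D3(BJ)/6-31G(d)//B3LYP-D3(BJ)/def2-SVP in the gas phase. The two sides now stand at a reaction energy of -26.9 kcal/mol in electronic energy between the separate, relaxed molecules of the two sides at B3LYP-D3(BJ)/6-31G(d)//B3LYP-D3(BJ)/def2-SVP in the gas phase. Set against B3LYP-D3(BJ)/def2-SVP, B3LYP-D3(BJ)/6-31G(d)//B3LYP-D3(BJ)/def2-SVP moves the barrier, counted from the reactant at its lowest located minimum, by 0.7 kcal/mol, which counts as about the same, both in electronic energy in the gas phase.

What do we find with that basis set once the dispersion term is removed? This single point yields a 28.6 kcal/mol barrier in electronic energy above the reactant at its lowest located minimum at B3LYP/6-31G(d)//B3LYP-D3(BJ)/def2-SVP in the gas phase. For the two sides, it has a reaction energy of -19.7 kcal/mol in electronic energy between the separate, relaxed molecules of the two sides at B3LYP/6-31G(d)//B3LYP-D3(BJ)/def2-SVP in the gas phase. Set against B3LYP-D3(BJ)/def2-SVP, B3LYP/6-31G(d)//B3LYP-D3(BJ)/def2-SVP raises the barrier, counted from the reactant at its lowest located minimum, by 7.2 kcal/mol, both in electronic energy in the gas phase.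

One other functional remains to be asked about. Its single point gives a 28.0 kcal/mol barrier in electronic energy above the reactant at its lowest located minimum at ωB97X-D/def2-TZVP//B3LYP-D3(BJ)/def2-SVP in the gas phase. The two sides come out at a reaction energy of -27.8 kcal/mol in electronic energy between the separate, relaxed molecules of the two sides at ωB97X-D/def2-TZVP//B3LYP-D3(BJ)/def2-SVP in the gas phase. Set against B3LYP-D3(BJ)/def2-SVP, ωB97X-D/def2-TZVP//B3LYP-D3(BJ)/def2-SVP raises the barrier, counted from the reactant at its lowest located minimum, by 6.7 kcal/mol, both in electronic energy in the gas phase.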